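`FC(F)(F)c1cccc(/[CH:7]=[CH:2]/[O:4][CH2:1][CH:8]=[CH2:5])c1`

On the reactant as drawn, C7 carries an aryl ring with a trifluoromethyl group in the meta position. C7 is doubly bonded to C2, and C2 carries O4. O4 is joined to the methylene carbon C1, and C1 is bonded to C8, which is doubly bonded to the terminal methylene carbon C5. The reaction as drawn is `FC(F)(F)c1cccc(/[CH:7]=[CH:2]/[O:4][CH2:1][CH:8]=[CH2:5])c1>>FC(F)(F)c1cccc([C@@H:7]([CH2:5][CH:8]=[CH2:1])[CH:2]=[O:4])c1`. The new bond is C7-C5, and O4-C1 breaks. In the drawn product, C2-O4 rises to a double bond, C7-C2 drops to a single bond, C1-C8 rises to a double bond and C8-C5 drops to a single bond. C7 there carries the aryl ring, C5 and the aldehyde carbon C2.

As drawn, from left to right, this step is a Claisen-type [3,3]-sigmatropic rearrangement of an allyl vinyl or allyl aryl ether, sulfide or amine.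

From these structures one would expect a pericyclic shift that passes through a single transition state in a single stage. The forecaster reasoned that oxygen would hold a partial negative charge well and that the allyl fragment would carry cationic character, so O4-C1 should stretch before C7-C5 is well formed. It reasoned that the aryl group on C7 would support this dissociative character. The forecaster judged that the transition state would be central, lying roughly midway. The forecaster argued that a boat geometry would carry an extra penalty over a chair through eclipsing and poorer orbital overlap, and that the conjugating aryl group would give only some relief.

In what follows, energies are given in electronic energy at B3LYP-D3(BJ)/def2-SVP in the gas phase, unless something else is named, and a barrier is counted from the minimum at the reactant end of the path. Likewise, charges are IAO charges and bond orders are Wiberg bond orders in the IAO basis.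

The two bonds to watch are C7-C5 and O4-C1. On the way up from the reactant end, 25% into the stretch of the path in which the bonds change, the electronic energy at B3LYP-D3(BJ)/def2-SVP in the gas phase stands at 27.6 kcal/mol above the minimum at the reactant end of the path; C7-C5 is 2.58 Å long (bond order 0.13), O4-C1 is 1.84 Å long (0.56).

Where does the transition state lie? The transition state comes at 38% of the stretch of the path in which the bonds change. The blind forecast that the transition state would be central holds: judged by how far the bond changes have come at the transition state, 44% on average (under 40% early, over 60% late), the transition state is central; the per cent of the stretch says where it lies on the way, which is another measure. At that saddle point the six atoms of the ring in which the bonds form and break lie roughly as in the boat form of cyclohexane, not as in its chair form.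

How high is that saddle point? One value is a 35.7 kcal/mol barrier in electronic energy above the minimum at the reactant end of the path at ωB97M-V/def2-TZVP//B3LYP-D3(BJ)/def2-SVP in the gas phase. The path's own value is a 29.6 kcal/mol barrier in electronic energy above the minimum at the reactant end of the path at B3LYP-D3(BJ)/def2-SVP in the gas phase. The blind forecast of 35.0 kcal/mol for the barrier in electronic energy above the minimum at the reactant end of the path at B3LYP-D3(BJ)/def2-SVP in the gas phase came out 5.4 kcal/mol too high.

Do the two bonds change together or one after the other? The blind forecast that O4-C1 would change before C7-C5 along the path holds: along the path C7-C5 lags behind O4-C1. O4-C1 reaches half of its change at 30% of the stretch of the path in which the bonds change, while C7-C5 reaches half of its change at 58% of that stretch. On the profile as a whole, the blind forecast that the path would run in one stage holds: the path runs in one stage.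

Back at C7-C5 and O4-C1, 97% into the stretch of the path in which the bonds change, the electronic energy at B3LYP-D3(BJ)/def2-SVP in the gas phase stands at 3.4 kcal/mol above the minimum at the reactant end of the path; C7-C5 is 1.67 Å long (bond order 0.89), O4-C1 is 2.56 Å long (0.02).

The point at 97% of that stretch is not the path's end: its energy stands 15.3 kcal/mol above the minimum at the product end of the path. The step has a reaction energy of -11.9 kcal/mol in electronic energy between the minima at the two ends of the path at B3LYP-D3(BJ)/def2-SVP in the gas phase.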